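Which bonds have to be made and broken, named by their atom labels, in `FC(F)(F)c1cccc([C:10]([CH:9]=[C:2]=[O:6])=[O:3])c1.C[C:5]#[C:8]C>>C[c:5]1[o:3][c:10](-c2cccc(C(F)(F)F)c2)[cH:9][c:2](=[O:6])[c:8]1C`, and what stands at the reacting atoms?

O3-C5 and C2-C8 are the two bonds to be made, and every bonded pair of atoms in the two reactants stays bonded in the product. The step drawn here, read from left to right, is a [4+2] cycloaddition of an alpha-oxoketene with an alkyne to a 4H-pyran-4-one.

The alpha-oxoketene `[O:6]=[C:2]=[CH:9][C:10](=[O:3])c1cccc(C(F)(F)F)c1` brings a chain of four atoms: O3, C10, C9 and C2. O3 is the carbonyl oxygen on C10, C10 carries the aryl ring, C9 carries one hydrogen, and C2 is the ketene carbon, doubly bonded to both C9 and O6. The aryl ring is a phenyl ring with a trifluoromethyl group meta to C10. The alkyne `C[C:5]#[C:8]C` is a symmetric molecule of four carbons: C5 and C8 share a triple bond, and each carries one methyl group.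

The product `C[c:5]1[o:3][c:10](-c2cccc(C(F)(F)F)c2)[cH:9][c:2](=[O:6])[c:8]1C` is a single molecule with a six-membered ring that holds one oxygen. Its ring runs from O3 through C5, C8, C2 and C9 to C10, and back to O3. O3-C10 drops to a single bond, C10-C9 rises to a double bond, and C9-C2 drops to a single bond. C5-C8, the triple bond of the alkyne, drops to a double bond. O6 stands outside the ring as the carbonyl oxygen on C2, the ring atom bonded to C8. The two methyl groups stand on adjacent ring carbons, C5 being the neighbour of O3. The aryl ring on C10 also stands next to O3, and the one ring hydrogen is on C9.

Each reaction energy is taken between the separate, relaxed molecules of the two sides; electronic energies in the gas phase are used throughout; one set of geometries, optimised at B3LYP-D3(BJ)/def2-SVP, serves both levels. For this step the calculation gives a reaction energy of -53.4 kcal/mol at B3LYP/def2-SVP and of -61.0 kcal/mol at B3LYP-D3(BJ)/def2-SVP: a shift of -7.6 kcal/mol. Within the class, over 277 counted steps, the median shift is -6.0 kcal/mol, with eight of ten between -7.2 kcal/mol and -4.8 kcal/mol; among those counted, this step lies under that span. With a further step of this class in hand, its reaction energy at B3LYP/def2-SVP less 6.0 kcal/mol stands for the one at B3LYP-D3(BJ)/def2-SVP, give or take 1.2 kcal/mol, that span's farthest reach from its median; such a margin covers the move from one level to the other and says nothing of the error left at the second. Applied to this step, the rule turns -53.4 kcal/mol into -59.4 kcal/mol (less 6.0 kcal/mol); the value computed at B3LYP-D3(BJ)/def2-SVP is -61.0 kcal/mol; the difference, 1.6 kcal/mol, is outside the margin.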